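`CC(C)O[c:3]1nc[cH:4][n:8][n:6]1.FC(F)C[C:2]#[CH:5]`

Two bonds to make, C3-C2 and C4-C5, and two to break, C3-N6 and N8-C4, in `CC(C)O[c:3]1nc[cH:4][n:8][n:6]1.FC(F)C[C:2]#[CH:5]>>CC(C)O[c:3]1nc[cH:4][cH:5][c:2]1CC(F)F.[N:8]#[N:6]`. The triazine ring of `CC(C)O[c:3]1nc[cH:4][n:8][n:6]1` has six atoms, three of them nitrogen. C3 carries the isopropoxy group and C4 a hydrogen; C3 is bonded to N6, C4 to N8, and N6 to N8. The unlabelled ring nitrogen is bonded to C3 and stays in the ring. In `[CH:5]#[C:2]CC(F)F`, C2 carries the difluoroethyl group through its methylene carbon, C5 carries a hydrogen, and the two are joined by the triple bond. On the product side N6 and N8 stand as `N#N`, and C2 and C5 have taken their place in the ring of `CC(C)O[c:3]1nc[cH:4][cH:5][c:2]1CC(F)F`. The isopropoxy group on C3 and the difluoroethyl group on C2 stand on neighbouring ring atoms there.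

As drawn, from left to right, this step is a Diels-Alder reaction of a triazine or pyridazine with an alkyne in which dinitrogen leaves in the same kinetic step. From the saddle point the path followed at this level leads down to the aromatic ring and dinitrogen and passes the bicyclic adduct's geometry without stopping at a minimum.

Three things to work out from here: the height of the climb, the place of the transition state, and the order of the bond changes. For these notes, energies are given in electronic energy at B3LYP-D3(BJ)/def2-SVP in the gas phase and a barrier is counted from the complex of the two partners, unless something else is named. Also, bond orders are Wiberg bond orders in the IAO basis. The path runs in two stages through a single transition state, with no minimum between them.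

How high is the climb? The calculation finds a barrier that comes to 27.4 kcal/mol in electronic energy above the complex of the two partners at B3LYP-D3(BJ)/def2-SVP in the gas phase. Beside it stands a barrier that comes to 29.2 kcal/mol in electronic energy above the complex of the two partners at ωB97M-V/def2-TZVP//B3LYP-D3(BJ)/def2-SVP in the gas phase.

Where on the stretch in which the bonds change does the transition state lie? The transition state lies at 17% of the stretch of the path in which the bonds change. How far have the four bonds moved at that saddle point? The four forming and breaking bonds have made 20% of their change in bond order at the transition state, on average: by that measure (under 40% early, over 60% late) it is early; where it lies on the way, in per cent of the stretch, is another measure. And which is further along there, C4-C5 or C3-N6? C4-C5 is further along than C3-N6 at the transition state.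

The four bonds to watch are C3-C2, C4-C5, C3-N6 and N8-C4. Once 26% of the stretch of the path in which the bonds change lies behind, the electronic energy at B3LYP-D3(BJ)/def2-SVP in the gas phase has come to 23.2 kcal/mol above the complex of the two partners; C3-C2 measures 2.16 Å (bond order 0.44), C4-C5 measures 1.83 Å (0.67), C3-N6 measures 1.41 Å (1.10), N8-C4 measures 1.43 Å (1.08).

Do C4-C5 and C3-N6 change together or one after the other? Along the path C3-N6 lags behind C4-C5. C4-C5 is half changed at 27% of the stretch of the path in which the bonds change, and C3-N6 is half changed at 68% of that stretch. And N8-C4 beside C3-N6? Along the path N8-C4 and C3-N6 change together.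

Then C3-N6 and N8-C4 are the bonds to read. Once 100% of the stretch of the path in which the bonds change lies behind, the electronic energy at B3LYP-D3(BJ)/def2-SVP in the gas phase has come to 54.4 kcal/mol below the complex of the two partners; C3-C2 measures 1.43 Å (bond order 1.23), C4-C5 measures 1.41 Å (1.35), C3-N6 measures 2.22 Å (0.11), N8-C4 measures 2.30 Å (0.10).

From the point at 100% of that stretch the energy has 44.2 kcal/mol yet to fall to the minimum at the product end of the path. The calculation gives a -98.6 kcal/mol reaction energy in electronic energy between the minima at the two ends of the path at B3LYP-D3(BJ)/def2-SVP in the gas phase.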